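The bonds to be made and broken in `C[N:4]([SiH3:3])[C:9](c1c(F)c(F)c(F)c(F)c1F)=[O:8]>>C/[N:4]=[C:9](\c1c(F)c(F)c(F)c(F)c1F)[O:8][SiH3:3]` are these: Si3-O8 forms and Si3-N4 breaks. The step drawn here, read from left to right, is a 1,3-shift of a silyl group from nitrogen to oxygen.

Take the molecule on the left, and take it atom by atom. What is it? An amide, with the carbonyl carbon C9 double-bonded to O8 and single-bonded to N4. What sits on N4? Three things: C9, a methyl group and the silyl group, whose silicon Si3 bears three hydrogens as well as N4. You will find no hydrogen on N4 itself. What else sits on C9? A six-membered benzene ring, joined through one ring carbon; the other five ring carbons each carry a fluorine atom, which makes it a pentafluorophenyl group. And O8? On the left it is bonded to C9 and to nothing else.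

Now look at the chain N4, C9, O8. Si3 stands on one end of that chain and has to end up on the other. What happens to the two bonds in between? N4-C9 rises to a double bond. C9-O8 drops to a single bond.

What is new on the right, then? O8 now bears Si3 as well as C9, and N4 now bears its methyl group and a double bond to C9. C9 keeps the pentafluorophenyl group, and neither that ring nor the methyl group has a bond of its own on the list of changes.

On geometries from B3LYP-D3(BJ)/def2-SVP throughout: electronic energies in the gas phase, with barriers from the reactant at its lowest located minimum. This step's barrier reads 13.8 kcal/mol at B3LYP/def2-SVP and 14.9 kcal/mol at B3LYP-D3(BJ)/def2-SVP, a move by +1.1 kcal/mol. The 137 steps of its class computed alike show +1.0 kcal/mol in the median for that change, eight of ten between +0.6 kcal/mol and +1.5 kcal/mol: this step lies inside that span. For a next step of this class computed alike: add the class's median to the barrier at B3LYP/def2-SVP and allow for 0.5 kcal/mol: in eight of ten or more of these steps the sum lay that near the barrier at B3LYP-D3(BJ)/def2-SVP. This step's own sum, 14.8 kcal/mol, misses its barrier at B3LYP-D3(BJ)/def2-SVP by 0.1 kcal/mol: within the allowance; without the median added the miss is 1.1 kcal/mol; this step is itself among the 137 steps counted.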